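`CC(C)(C)[CH:1]=[N+:9]=[N-:6].FC(F)[C:2]#[CH:3]>>CC(C)(C)[C@H:1]1[N:9]=[N:6][C:2](C(F)F)=[CH:3]1`

`[CH2:1]=[N+:9]=[N-:6].FC(F)[C:2]#[CH:3]>>FC(F)[C:2]1=[CH:3][CH2:1][N:9]=[N:6]1`

As drawn, from left to right, either reaction is a 1,3-dipolar cycloaddition of a diazo compound to an alkyne.

The single change between the two structures sits on C1, the diazo carbon: the tert-butyl member has a tert-butyl group there beside its hydrogen, and the hydrogen member has a second hydrogen in that place. The rest is shared. In each diazo compound C1 is joined to the central nitrogen N9, which carries the positive formal charge, and N9 is joined to the end nitrogen N6, which carries the negative one. The partner in both is the same alkyne, with a terminal carbon C3 that bears a hydrogen and an inner carbon C2 that bears a difluoromethyl group. Two bonds form, C1-C3 and N6-C2, and no bond breaks as drawn. C1-N9 drops to a single bond, and the triple bond C3-C2 becomes a double bond. The changed group stands directly on C1, an atom of the new C1-C3 bond. Each product is a neutral five-membered ring of C1, N9, N6, C2 and C3, with a double bond between the two nitrogens and another between C2 and C3. C1 is the saturated ring atom, and it keeps the group it started with.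

All barriers here are electronic energies in the gas phase; each structure is the one optimised at B3LYP-D3(BJ)/def2-SVP, whatever the level of its energy; a barrier means, for both members, the height above the separated molecules; which barrier is the lower is said only for gaps over 1.0 kcal/mol.

The tert-butyl member's barrier stands at 10.7 kcal/mol and the hydrogen member's at 13.7 kcal/mol at M06-2X/def2-TZVP; the gap is 3.0 kcal/mol, and the lower barrier is the tert-butyl member's.

The tert-butyl member comes to a barrier of 9.5 kcal/mol at ωB97M-V/def2-TZVP, the hydrogen member to one of 12.8 kcal/mol; the tert-butyl member's is the lower by 3.3 kcal/mol.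

The tert-butyl member's barrier moves by -1.2 kcal/mol from M06-2X/def2-TZVP to ωB97M-V/def2-TZVP, the hydrogen member's by -0.9 kcal/mol; the gap, the hydrogen member's barrier less the tert-butyl member's, goes from +3.0 kcal/mol to +3.3 kcal/mol: a move of 0.3 kcal/mol.

Among 412 counted pairs that 386 reactions of the class form, a gap moves by 0.2 kcal/mol in the median where a barrier moves by 1.7 kcal/mol (sizes alone), and by 0.5 kcal/mol or less in eight pairs of ten; where the gap is called at M06-2X/def2-TZVP, in 314 pairs, the order holds at ωB97M-V/def2-TZVP in 297, turns in none and is too close to call in 17; the count takes in this pair too.

With a further pair of the class in view, the estimate of the gap at ωB97M-V/def2-TZVP is the gap at M06-2X/def2-TZVP, to within 0.5 kcal/mol in eight cases of ten; against a gap's 0.2 kcal/mol, a barrier's own median move is 1.7 kcal/mol: twice as much or more; these numbers are on the change of level alone, not on how true either level is.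

With 0.3 kcal/mol, the move of this pair's gap lies within the allowance of 0.5 kcal/mol; the order of the two holds, with the tert-butyl member the lower at M06-2X/def2-TZVP as at ωB97M-V/def2-TZVP.

How often such an estimate holds was counted on some computed cases of the class; for further cases it may hold less often.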